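On seeing `COC(=O)[C:7]1=[CH:1][C@:2](C)([C:6](C)=O)[CH:8]=[CH:4]1>>COC(=O)[C:7]1=[CH:4][CH:8]=[C:2](C)[C@H:1]1[C:6](C)=O`, the forecaster reasoned that everything would turn on the acetyl group at the quaternary ring carbon. The step drawn here, read from left to right, is a [1,5]-sigmatropic shift of an acyl group around a cyclopentadiene ring.

The drawing can be read directly. The five-membered ring carries the ester group on C7, a hydrogen on C1, and both a methyl group and the acetyl group on C2; C6 is the carbonyl carbon of that acetyl group. The bond from C6 to C2 breaks and a new bond from C6 to C1 forms. Within the ring, C2-C8 and C7-C4 each rise to a double bond, whereas C1-C7 and C4-C8 each drop to a single bond. In the product C1 carries the acetyl group and its hydrogen, C2 carries the methyl group alone, and the ester group stays on C7.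

The forecaster pictured a bridged arrangement at the saddle point. It expected C6 to be bound partly to C2 and partly to C1 at once. It reasoned that the carbonyl pi system would accept electron density from the developing bonds. The forecaster mistakenly took the two ring double bonds to be isolated in the reactant, where they in fact already form a conjugated diene, and argued that they would be conjugated with each other and with the ester group in the product. It judged that this supposed gain should pull the transition state somewhat toward the reactant side. The forecaster thought the bridged bonding would still be fairly symmetric. It concluded that the transition state would be central. Two partial bonds of similar length were expected, with the breaking C6-C2 a little shorter than the forming C6-C1. The forecaster reasoned that no charge or radical would be there to assist a thermal step on a neutral ring. It expected the carbonyl participation and the supposed gain in conjugation to keep the barrier down.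

The account of the calculation opens with the shape of the path. The path has a single stage, and its saddle point has a single imaginary frequency of 476i cm-1. C6-C1 makes up 49% of the stretching of the two forming and breaking bonds in the imaginary mode, and C6-C2 makes up 51% of the stretching of the two forming and breaking bonds in the imaginary mode.

The lengths of the two bonds at C6 come next, one bond at a time. For the bond that breaks, the optimised structures have a C6-C2 distance of 1.56 Å at the reactant end of the path and a C6-C2 distance of 1.94 Å at the transition state. The forecast of 1.95 Å for C6-C2 turned out 0.01 Å too long, which counts as a hit. Now the bond that forms. The transition state has a C6-C1 distance of 1.96 Å. The forecast of 2.15 Å for C6-C1 turned out 0.19 Å too long. The path ends with a C6-C1 distance of 1.55 Å at the product end of the path. Set side by side, C6-C1 at the transition state, 1.96 Å, and C6-C2, 1.94 Å, are about the same.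

The energies follow. The level is B3LYP-D3(BJ)/def2-SVP in the gas phase, the energies are given in electronic energy and a barrier is counted from the minimum at the reactant end of the path, unless something else is named. For the climb to the saddle point, the calculation gives a barrier of 16.7 kcal/mol in electronic energy above the minimum at the reactant end of the path at B3LYP-D3(BJ)/def2-SVP in the gas phase. The blind forecast of 33.0 kcal/mol for the barrier in electronic energy above the minimum at the reactant end of the path at B3LYP-D3(BJ)/def2-SVP in the gas phase turned out 16.3 kcal/mol too high. The step as a whole comes to a reaction energy of -6.8 kcal/mol in electronic energy between the minima at the two ends of the path at B3LYP-D3(BJ)/def2-SVP in the gas phase.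

What remains is the look of the transition state. By bond order is meant the Wiberg bond order in the IAO basis, by charge the IAO charge. The carbon in transit stands with C6-C1 with a bond order of 0.38 at the transition state and C6-C2 with a bond order of 0.41. Around the ring the same point has C2-C8 with a bond order of 1.27 and C7-C4 with a bond order of 1.33. The two ring bonds drawn double in the reactant appear with C1-C7 with a bond order of 1.32 and C4-C8 with a bond order of 1.50.

The charges of the three carbons at the centre of the step are best read in pairs, one end of the path beside the saddle point. The carbonyl carbon has a charge of 0.39 e on C6 at the reactant end of the path and a charge of 0.40 e on C6 at the transition state. The ring carbon it leaves has a charge of -0.02 e on C2 at the reactant end of the path and a charge of 0.02 e on C2 at the transition state. The ring carbon it reaches has a charge of -0.11 e on C1 at the reactant end of the path and a charge of -0.14 e on C1 at the transition state.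

How far have the two bonds travelled between their ends? C6-C1 stands at 40% of its change in bond order, and C6-C2 stands at 55% of its change in bond order. On average the two forming and breaking bonds stand at 47% of their change in bond order. The two bonds also carry a synchronicity of 0.84 at the transition state. The blind forecast that the transition state would be central holds: the transition state is central.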